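We put the step on the board and read the structures: `c1cc2c(c(O[C@H]3C[N:2](CC3)[C@H](CC)c3ccccc3)ccc2)nc1N.[CH3:6][Cl:3]>>CC[C@H](c1ccccc1)[N@+:2]1([CH3:6])CC[C@@H](Oc2cccc3ccc(N)nc23)C1.[Cl-:3]`. N2 is a ring atom of the substrate and has three carbon neighbours: two ring methylene groups and a side-chain carbon that bears a phenyl ring and an ethyl group. The ring in question has five members. C6 is the methyl carbon of the chloromethane, with Cl3 as its fourth neighbour. Between the two sides, N2-C6 forms and C6-Cl3 breaks; in the product N2 carries a positive formal charge and Cl3 stands alone as chloride.

The change drawn is a halide displacement at carbon by a tertiary amine.

Now the questions for the board. How high is the saddle point? In which kind of energy do we quote it, and where does the count begin? Does one saddle point carry one number, or several?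

The source of both geometries and energies is OrbMol v2 (a neural network potential). Gas-phase electronic energy is meant, counted from the separate molecules, except where stated.

We begin with the bare electronic energy, and there the step carries a 15.6 kcal/mol barrier in electronic energy above the separate molecules. Next comes free energy, and one term needs a word. In the treatment of low modes after Grimme, each vibration's entropy lies between that of a harmonic oscillator and that of a free rotor, the softer the vibration the closer to the rotor, while zero-point energy and enthalpy stay harmonic. On the free-energy line of the board we write a 30.0 kcal/mol barrier in free energy (298 K, 1 atm, low modes after Grimme) above the isolated molecules. Free energy instead of electronic energy raises the barrier counted from the separated molecules by 14.4 kcal/mol. The path was traced from a single initial conformer.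

Now the zero. Two partners offer two places to count from: the molecules apart, or the pair once they have come together. Back in electronic energy, we now write a 26.3 kcal/mol barrier in electronic energy above the partners' complex. Counting from the complex of the two partners instead of the separated molecules puts 10.7 kcal/mol on the electronic barrier. On the free-energy line, the same saddle point carries a 28.3 kcal/mol barrier in free energy above the partners' complex. The potential approximates ωB97M-V with def2-TZVPD.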